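Seeing the azide ion next to a primary alkyl bromide, the forecaster thought of a bimolecular elimination that should be slow. Writing the reaction out for my own reference: `[N-:6]=[N+:9]=[N-:8].[CH3:7][CH2:1][Br:10]>>[NH:6]=[N+:9]=[N-:8].[CH2:7]=[CH2:1].[Br-:10]`. As drawn, N6-H7 forms, H7-C7 breaks, C1-Br10 breaks, and C7-C1 rises to a double bond. The shape of the transition state is anti.

The reasoning toward the guesses, kept short. The forecaster argued that azide is a poor base since its negative charge is spread over three nitrogens. It reasoned that the weak base would have to be pushed along before the carbon-hydrogen bond gives way, so the proton transfer should be considerably advanced at the saddle point. The forecaster judged bromide a good leaving group and expected the carbon-bromine bond to be well stretched there too. With both breaking bonds substantially gone, the forecaster concluded that the transition state would sit in the middle of the path. For the barrier, the forecaster reasoned from three things: the weak base, the unactivated primary substrate, and a continuum that should stabilise the compact anion more than the charge-dispersed transition state. The climb from the ion-molecule complex was therefore expected to be a hard one.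

Now the calculation, item by item. Names to keep straight: partner A is `[N-:6]=[N+:9]=[N-:8]`, which bears N6, N8 and N9, and partner B is `[CH3:7][CH2:1][Br:10]`, which bears C1, H7, C7 and Br10. On the course of the reaction, the path runs in one stage, and the saddle point carries a single imaginary frequency of 1067i cm-1.

Geometry comes next, starting with the proton in flight. The optimised structures have H7-C7 measuring 1.10 Å at the reactant end of the path and then H7-C7 measuring 1.31 Å at the transition state. The forecast of 1.42 Å for H7-C7 is 0.11 Å longer than the calculated value and counts as a hit. On the receiving side of the proton the saddle point shows N6-H7 measuring 1.41 Å, and the path ends with N6-H7 measuring 1.03 Å at the product end of the path.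

The leaving group is the other length to check. Here I note C1-Br10 measuring 2.00 Å at the reactant end of the path and C1-Br10 measuring 2.63 Å at the transition state. For this bond, the forecast of 2.55 Å for C1-Br10 is 0.08 Å shorter than the calculated value and counts as a hit.

How far have the bonds come at the saddle point? A note on definitions: the bond orders are of Wiberg's kind, in the IAO basis and the charges are IAO charges, at B3LYP-D3(BJ)/ma-def2-SVP (with p functions on hydrogen). For the proton transfer, N6-H7 stands at 41% of its change in bond order at the transition state, and H7-C7 stands at 49% of its change in bond order. For the leaving group, C1-Br10 stands at 64% of its change in bond order. Averaged, the three forming and breaking bonds have made 52% of their change in bond order on average, and the structure shows a synchronicity of 0.88 at the transition state. The carbon-carbon link has a C7-C1 bond order of 1.42 at the transition state. Bromine is where the charge moves: the analysis has a charge of -0.16 e on Br10 at the reactant end of the path and a charge of -0.72 e on Br10 at the transition state. Between the fragments, partner A has given up 0.32 e of charge at the transition state. As to where on the path the saddle point lies, the blind forecast that the transition state would be central holds: the transition state is central.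

Energies are left. Convention for these notes: the level is ωB97M-V/def2-TZVP//B3LYP-D3(BJ)/ma-def2-SVP (with p functions on hydrogen) in a conductor-like polarizable continuum model of acetonitrile and the energies are given in free energy (harmonic, 1 atm), unless something else is named; a barrier is counted from the complex of the two partners; the geometries were optimised in that medium too. A look at where the cost sits, in the distortion and interaction split: the 0.6 kcal/mol of electronic energy to distort partner A, the 30.8 kcal/mol of electronic energy to distort partner B and the electronic interaction energy of -11.3 kcal/mol between them add up to the barrier of 20.1 kcal/mol in electronic energy above the separated molecules at B3LYP-D3(BJ)/ma-def2-SVP (with p functions on hydrogen) in a conductor-like polarizable continuum model of acetonitrile. The medium matters for this ionic system: going from the gas phase to a conductor-like polarizable continuum model of acetonitrile at B3LYP-D3(BJ)/ma-def2-SVP (with p functions on hydrogen), both on the geometries optimised in a conductor-like polarizable continuum model of acetonitrile, in electronic energy, raises the barrier, counted from the separated molecules, by 17.2 kcal/mol. Worth keeping the spread over functionals in view as well, for instance a barrier of 22.2 kcal/mol in free energy (harmonic, 1 atm) above the complex of the two partners at PBE0-D3(BJ)/def2-TZVP//B3LYP-D3(BJ)/ma-def2-SVP (with p functions on hydrogen) in a conductor-like polarizable continuum model of acetonitrile. Another functional yields a barrier of 26.5 kcal/mol in free energy (harmonic, 1 atm) above the complex of the two partners at M06-2X/def2-TZVP//B3LYP-D3(BJ)/ma-def2-SVP (with p functions on hydrogen) in a conductor-like polarizable continuum model of acetonitrile. For the overall balance of the step I have a reaction energy of -7.8 kcal/mol in free energy (harmonic, 1 atm) between the minima at the two ends of the path at ωB97M-V/def2-TZVP//B3LYP-D3(BJ)/ma-def2-SVP (with p functions on hydrogen) in a conductor-like polarizable continuum model of acetonitrile. The climb itself comes out as a barrier of 27.4 kcal/mol in free energy (harmonic, 1 atm) above the complex of the two partners at ωB97M-V/def2-TZVP//B3LYP-D3(BJ)/ma-def2-SVP (with p functions on hydrogen) in a conductor-like polarizable continuum model of acetonitrile. The blind forecast of 30.0 kcal/mol for the barrier in free energy (harmonic, 1 atm) above the complex of the two partners at ωB97M-V/def2-TZVP//B3LYP-D3(BJ)/ma-def2-SVP (with p functions on hydrogen) in a conductor-like polarizable continuum model of acetonitrile lies 2.6 kcal/mol over the calculated value.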